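`C[C:1]#[N:4].N[CH2:3][NH2:7]`

Student: How high is the barrier of this double hydrogen transfer, and how much does the number depend on the level at which it is evaluated?

Tutor: Begin with the ring of atoms in which the bonds change. At the saddle point six atoms make it up: C1, N4, H7, N7, C3 and H3. C1 and N4 belong to the nitrile `C[C:1]#[N:4]`. The other four belong to the diamine `N[CH2:3][NH2:7]`, where C3 carries H3 and its neighbour N7 carries H7.

Now go round the ring. C3-H3 breaks and H3-C1 forms, which moves one hydrogen from carbon to carbon. N7-H7 breaks and H7-N4 forms, which moves the second hydrogen from nitrogen to nitrogen. In the drawn structures C3-N7 rises to a double bond, while the triple bond C1-N4 becomes a double bond. The molecules that come out are `[H]/N=C\N` and `[H]/N=C/C`. In short, the diamine hands two hydrogen atoms to the nitrile in a single step: `C[C:1]#[N:4].N[CH2:3][NH2:7]>>[H]/[N:7]=[CH:3]\N.C/[CH:1]=[N:4]/[H]`.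

The structures tell us which bonds change. They leave open what you asked. How high does the saddle point lie above the two starting molecules? What becomes of that height when other functionals and another basis set are applied to the geometries already found? What does the dispersion term do to it?

Before any energy, the convention: barriers are counted from the separated molecules; unless something else is named they are given in electronic energy, in the gas phase, at B3LYP-D3(BJ)/def2-SVP.

For the barrier itself, with the saddle point and the minima on both sides kept as optimised at B3LYP-D3(BJ)/def2-SVP, the barrier in electronic energy above the separated molecules in the gas phase comes to 35.3 kcal/mol at B3LYP/def2-SVP, 44.7 kcal/mol at M06-2X/def2-TZVP, 45.0 kcal/mol at ωB97M-V/def2-TZVP and 31.3 kcal/mol at B3LYP-D3(BJ)/def2-SVP.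

The two sides of the reaction can be set against each other as well. At the geometry's own level the calculation gives a reaction energy of 2.2 kcal/mol in electronic energy between the separate, relaxed molecules of the two sides at B3LYP-D3(BJ)/def2-SVP in the gas phase. Next comes a reaction energy of 2.3 kcal/mol in electronic energy between the separate, relaxed molecules of the two sides at B3LYP/def2-SVP//B3LYP-D3(BJ)/def2-SVP in the gas phase. The third functional yields a reaction energy of 7.1 kcal/mol in electronic energy between the separate, relaxed molecules of the two sides at M06-2X/def2-TZVP//B3LYP-D3(BJ)/def2-SVP in the gas phase. The fourth yields a reaction energy of 5.8 kcal/mol in electronic energy between the separate, relaxed molecules of the two sides at ωB97M-V/def2-TZVP//B3LYP-D3(BJ)/def2-SVP in the gas phase.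

Now the shifts of the barrier, in the same order of levels. As for the dispersion term, at B3LYP-D3(BJ)/def2-SVP, in electronic energy, the D3(BJ) dispersion term lowers the barrier, counted from the separated molecules, by 4.0 kcal/mol. Then, going from B3LYP-D3(BJ)/def2-SVP to M06-2X/def2-TZVP//B3LYP-D3(BJ)/def2-SVP, in electronic energy in the gas phase, raises the barrier, counted from the separated molecules, by 13.4 kcal/mol. Finally, going from B3LYP-D3(BJ)/def2-SVP to ωB97M-V/def2-TZVP//B3LYP-D3(BJ)/def2-SVP, in electronic energy in the gas phase, raises the barrier, counted from the separated molecules, by 13.7 kcal/mol.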